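I start at the reactant end, with everything still bonded as drawn. The reactant is `C[C@@H](N)[N@@H+:5]([O-:6])[C:7](C)(C)C`. N5 carries a formal positive charge and four substituents: a hydrogen, the oxide oxygen O6, the tert-butyl carbon C7, and the carbon that bears the amino group and a methyl group. O6 carries the formal negative charge and is bonded to N5 alone. C7 holds three methyl groups besides N5.

Now the product, `CC(N)[NH:5][O:6][C:7](C)(C)C`. Here C7 sits on O6. N5 keeps its hydrogen and its link to O6, and the formal charges are gone. I compare the two drawings atom by atom. C7-N5 breaks. C7-O6 forms. Nothing else in the skeleton is rewired. The tert-butyl group moves from nitrogen to the neighbouring oxygen, and N5, O6 and C7 are the only atoms I need to watch.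

What do I want to know? How long are the two bonds at the points along the path? Where does the transition state lie? Which of the two changes has come further there? How high is the barrier?

I need a yardstick for the bonds: by bond order is meant the Wiberg bond order in the IAO basis. I need a convention for the energies as well: barriers are counted from the minimum at the reactant end of the path; unless something else is named they are given in electronic energy, in the gas phase, at B3LYP-D3(BJ)/def2-SVP.

I step onto the path near its start and look at the two distances from C7. The calculation finds that 5% into the stretch of the path in which the bonds change, the electronic energy at B3LYP-D3(BJ)/def2-SVP in the gas phase stands at 37.8 kcal/mol above the minimum at the reactant end of the path; C7-O6 is 2.20 Å long (bond order 0.05), C7-N5 is 1.81 Å long (0.74).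

Next I look for the top. In the computed path, the transition state lies at 37% of the stretch of the path in which the bonds change. How does that sit when judged by the bonds themselves? Judged by how far the bond changes have come, the transition state is central. I ask which of the two changes has come further there, and at the transition state, C7-O6 is less advanced than C7-N5. For each bond I also want its midpoint. C7-N5 reaches half of its change at 32% of the stretch of the path in which the bonds change. C7-O6 reaches half of its change at 49% of that stretch. Is there any pause in between? Along the path the bonds change in one stage.

Now the height. The saddle point stands for a 56.4 kcal/mol barrier in electronic energy above the minimum at the reactant end of the path at B3LYP-D3(BJ)/def2-SVP in the gas phase. A second energy on the same geometry comes out as a 57.1 kcal/mol barrier in electronic energy above the minimum at the reactant end of the path at ωB97M-V/def2-TZVP//B3LYP-D3(BJ)/def2-SVP in the gas phase.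

I commit to that and walk on to the product side. What remains to look at is how closely C7 has settled on O6 and where it stands relative to N5. Close to the end of the stretch I check both distances once again: 97% into the stretch of the path in which the bonds change, the electronic energy at B3LYP-D3(BJ)/def2-SVP in the gas phase stands at 12.9 kcal/mol above the minimum at the reactant end of the path; C7-O6 is 1.66 Å long (bond order 0.82), C7-N5 is 2.25 Å long (0.01).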